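The 1,3-dioxolan-2-yl member is drawn as `[BH3-:3][NH3+:1].C1COC([C:9](C2CC2)=[O:6])O1>>[BH2:3][NH2:1].C1COC([C@@H:9](C2CC2)[OH:6])O1`, and the cyclobutyl member as `[BH3-:3][NH3+:1].C1CC([C:9](C2CC2)=[O:6])C1>>[BH2:3][NH2:1].C1CC([C@@H:9](C2CC2)[OH:6])C1`.

Taken from left to right as drawn, the one reaction is a transfer of two hydrogens from an amine borane to a carbonyl group and so is the other.

Both left-hand sides hold the same amine borane, in which H1 stands on N1 and H3 on B3, and both hold a carbonyl group, C9 double-bonded to O6, with a cyclopropyl ring on C9. The right-hand side of each reaction holds two molecules. One is the boron-nitrogen molecule that remains of the amine borane, with B3 joined to N1 and with H1 and H3 gone from it. The other is an alcohol, with C9 bearing the former H3 and O6 bearing the former H1. In both reactions, two bonds are new on the right-hand side, H1-O6 and H3-C9, and two bonds of the left-hand side are gone, H1-N1 and B3-H3. C9-O6 drops to a single bond. The one group that differs is the other substituent on C9. In the 1,3-dioxolan-2-yl member it is a five-membered ring of three carbons and two oxygens, joined to C9 through the carbon between the two ring oxygens. In the cyclobutyl member it is a four-membered ring of carbons, joined to C9 through one ring carbon. On both sides of both reactions this group stands directly on C9, an atom whose bonds change.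

Neither the kind of energy nor the medium changes: each number is an electronic reaction energy in the gas phase; two reaction energies within 1.0 kcal/mol of each other are too close to call; otherwise the more negative one is named as the lower; the four numbers rest on the structures optimised at B3LYP-D3(BJ)/def2-SVP; for both members the reaction energy is taken between the separate, relaxed molecules of the two sides, right-hand side less left-hand side.

Taken at B3LYP-D3(BJ)/def2-SVP, the reaction energy is -21.4 kcal/mol in the 1,3-dioxolan-2-yl member's case and -14.6 kcal/mol in the cyclobutyl member's; the difference comes to 6.8 kcal/mol, and the lower value belongs to the 1,3-dioxolan-2-yl member.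

At B3LYP-D3(BJ)/def2-TZVP the 1,3-dioxolan-2-yl member shows a reaction energy of -20.8 kcal/mol, the cyclobutyl member one of -14.3 kcal/mol: a difference of 6.5 kcal/mol, and the 1,3-dioxolan-2-yl member lies lower.

The cyclobutyl member's reaction energy less the 1,3-dioxolan-2-yl member's equals the energy of an exchange on paper, in which the cyclobutyl member's reaction runs forwards and the 1,3-dioxolan-2-yl member's backwards.

As the level changes, the 1,3-dioxolan-2-yl member's reaction energy shifts by +0.6 kcal/mol, the cyclobutyl member's by +0.3 kcal/mol; with its sign, the difference is +6.8 kcal/mol before and +6.5 kcal/mol after the change, 0.3 kcal/mol apart.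

The count for this class covers 271 pairs built from 249 reactions: one reaction energy shifts by 0.5 kcal/mol and a pair's difference by 0.4 kcal/mol (median sizes); in eight pairs out of ten the difference changes by 1.0 kcal/mol at most; for the 198 pairs that can be ranked at B3LYP-D3(BJ)/def2-SVP, the ranking at B3LYP-D3(BJ)/def2-TZVP is the same in 187, reversed in none and too close to call in 11; this pair was itself counted.

In the case of one more pair from this class, the difference at B3LYP-D3(BJ)/def2-TZVP can be put equal to the one at B3LYP-D3(BJ)/def2-SVP, a rule that is off by 1.0 kcal/mol or less eight times out of ten; of the 198 ranked pairs the ranking survives in 187; one reaction energy alone shifts by 0.5 kcal/mol in the median, more than the 0.4 kcal/mol of a difference but short of double; whether either level is right in itself, these counts do not say.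

The rule, applied to this pair, misses by 0.3 kcal/mol, within the 1.0 kcal/mol allowed; and the 1,3-dioxolan-2-yl member keeps the lower reaction energy from B3LYP-D3(BJ)/def2-SVP to B3LYP-D3(BJ)/def2-TZVP.

How often such an estimate holds was counted on some computed cases of the class; for further cases it may hold less often.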